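Start at the reactant end of the path, with the two partners as drawn, and believe only what the drawing shows: `CC[C:4]#[N+:5][N-:8]C.CN(C)C(=O)[C:7]#[N:6]>>CC[c:4]1[n:5][n:8](C)[c:7](C(=O)N(C)C)[n:6]1`. The step drawn here, read from left to right, is a 1,3-dipolar cycloaddition of a nitrile imine to a cyano group.

Read the left side atom by atom. In `CC[C:4]#[N+:5][N-:8]C` an ethyl group stands on C4, and C4 is joined to N5 by a triple bond. N5 carries a formal positive charge and is bonded to N8, which carries a formal negative charge and a methyl group. In `CN(C)C(=O)[C:7]#[N:6]` a triple bond joins C7 to N6, and C7 bears the dimethylamide group.

Now the right side, `CC[c:4]1[n:6][c:7](C(=O)N(C)C)[n:8](C)[n:5]1`. This molecule holds a five-membered ring. Its atoms run C4, N5, N8, C7, N6 and back to C4; the ethyl group still stands on C4, the methyl group on N8 and the dimethylamide group on C7. The drawing therefore demands two new bonds: C4-N6 forms, and N8-C7 forms. The two triple bonds of the left side, C4-N5 and N6-C7, end up inside the ring. N5 and N8 stay bonded on both sides of the arrow. The height of the way and the place of the transition state are open.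

The level is B3LYP-D3(BJ)/def2-SVP in the gas phase, the energies are given in electronic energy and a barrier is counted from the complex of the two partners, unless something else is named. Bond orders are Wiberg bond orders in the IAO basis and charges are IAO charges.

Take nothing on trust: how far from N6 is C4, and how far from C7 is N8? 2% of the way along the stretch of the path in which the bonds change, the electronic energy at B3LYP-D3(BJ)/def2-SVP in the gas phase lies 6.0 kcal/mol above the complex of the two partners; C4-N6 measures 2.50 Å (bond order 0.07), N8-C7 measures 2.53 Å (0.08).

Where does the transition state lie? 29% of the stretch of the path in which the bonds change lies before the transition state. Is that place early or late? Early or late is judged here by the bond orders: on average the two forming bonds have come 18% of their way at the transition state (early under 40%, late over 60%), which makes it early; the place on the way, in per cent of the stretch, is a second measure.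

How high is that transition state? The calculation gives a barrier of 9.3 kcal/mol at B3LYP-D3(BJ)/def2-SVP in the gas phase, in electronic energy, above the complex of the two partners. Beside it stands a barrier of 10.0 kcal/mol at ωB97M-V/def2-TZVP//B3LYP-D3(BJ)/def2-SVP in the gas phase, in electronic energy, above the complex of the two partners. The course of the energy needs pinning down as well. The path runs in one stage.

Back to the atoms. C4 and N6 are the pair to check, and N8 and C7 with them. Are C4-N6 and N8-C7 bonds yet, or mere contacts? 96% of the way along the stretch of the path in which the bonds change, the electronic energy at B3LYP-D3(BJ)/def2-SVP in the gas phase lies 60.8 kcal/mol below the complex of the two partners; C4-N6 measures 1.41 Å (bond order 1.22), N8-C7 measures 1.42 Å (1.19).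

The path goes on beyond the point at 96% of that stretch: the energy there is still 18.8 kcal/mol above the minimum at the product end of the path. The calculation finds a reaction energy of -79.6 kcal/mol at B3LYP-D3(BJ)/def2-SVP in the gas phase, in electronic energy, between the minima at the two ends of the path.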